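`O=S(=O)(c1ccccc1)[N:1]=[N+:6]=[N-:3].C1[CH:8]=[CH:4]1`

Notes to self: at the saddle point the reacting atoms form a ring of five, N1, N6, N3, C4 and C8, in this step: `O=S(=O)(c1ccccc1)[N:1]=[N+:6]=[N-:3].C1[CH:8]=[CH:4]1>>O=S(=O)(c1ccccc1)[N:1]1[N:6]=[N:3][C@H:4]2C[C@@H:8]12`. As drawn, from left to right, this step is a 1,3-dipolar cycloaddition of an azide to an alkene.

Reading the drawing: N1 is the azide nitrogen that carries the sulfonyl group with its phenyl ring, N6 is the central nitrogen and N3 the terminal one. C4 and C8 are the two alkene carbons of a three-membered ring, and the remaining ring atom is a methylene carbon. Two bonds form, N1-C8 and N3-C4. C8-C4 drops to a single bond, and so does N1-N6. The sulfonyl group stays on N1 in the product, where a five-membered ring of N1, N6, N3, C4 and C8 shares the C8-C4 edge with the three-membered ring.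

The saddle point and the minima on both sides were optimised at B3LYP-D3(BJ)/def2-SVP, and every other level here is a single point on those structures. Open questions for later: how high is the barrier above the separated azide and alkene? What is the energy of the whole step? And how far do these numbers differ at the single-point levels, M06-2X/6-31G(d) and ωB97X-D/def2-SVP?

The level is B3LYP-D3(BJ)/def2-SVP in the gas phase, the energies are given in electronic energy and a barrier is counted from the separated molecules, unless something else is named. Starting with the level of the geometry, the calculation gives a 7.8 kcal/mol barrier at B3LYP-D3(BJ)/def2-SVP in the gas phase, in electronic energy, above the separated molecules. For the whole step, the computed figure is a -52.9 kcal/mol reaction energy at B3LYP-D3(BJ)/def2-SVP in the gas phase, in electronic energy, between the separate, relaxed molecules of the two sides.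

Now the single points, M06-2X/6-31G(d) to begin with. The saddle point comes out with an 11.2 kcal/mol barrier at M06-2X/6-31G(d)//B3LYP-D3(BJ)/def2-SVP in the gas phase, in electronic energy, above the separated molecules. The step as a whole carries a -59.0 kcal/mol reaction energy at M06-2X/6-31G(d)//B3LYP-D3(BJ)/def2-SVP in the gas phase, in electronic energy, between the separate, relaxed molecules of the two sides. Set against B3LYP-D3(BJ)/def2-SVP, M06-2X/6-31G(d)//B3LYP-D3(BJ)/def2-SVP raises the barrier, counted from the separated molecules, by 3.4 kcal/mol; both barriers are in electronic energy in the gas phase.

Next comes ωB97X-D/def2-SVP. On the same saddle point structure the calculation arrives at an 11.5 kcal/mol barrier at ωB97X-D/def2-SVP//B3LYP-D3(BJ)/def2-SVP in the gas phase, in electronic energy, above the separated molecules. For the whole step there is a -60.0 kcal/mol reaction energy at ωB97X-D/def2-SVP//B3LYP-D3(BJ)/def2-SVP in the gas phase, in electronic energy, between the separate, relaxed molecules of the two sides. Set against B3LYP-D3(BJ)/def2-SVP, ωB97X-D/def2-SVP//B3LYP-D3(BJ)/def2-SVP raises the barrier, counted from the separated molecules, by 3.7 kcal/mol; both barriers are in electronic energy in the gas phase.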